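`O=C[c:7]1nc[cH:6][n:4][n:9]1.COC(C[C:5]#[CH:8])OC`

The aldehyde group sits directly on C7 of the triazine `O=C[c:7]1nc[cH:6][n:4][n:9]1`, and C7 is bonded to N9 on one side and to the unlabelled ring nitrogen on the other. Opposite C7 in the ring, C6 carries a hydrogen and is bonded to N4, and N4 and N9 are bonded to each other. The alkyne `COC(C[C:5]#[CH:8])OC` is terminal: C8 carries a hydrogen, while C5 carries a methylene group, and that methylene is bonded to a carbon bearing a hydrogen and two methoxy groups, a dimethyl acetal. The reaction as drawn is `O=C[c:7]1nc[cH:6][n:4][n:9]1.COC(C[C:5]#[CH:8])OC>>COC(C[c:5]1[c:7](C=O)nc[cH:6][cH:8]1)OC.[N:4]#[N:9]`.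

As drawn, from left to right, this step is a Diels-Alder reaction of a triazine or pyridazine with an alkyne in which dinitrogen leaves in the same kinetic step. From the saddle point the path followed at this level leads down to the aromatic ring and dinitrogen and passes the bicyclic adduct's geometry without stopping at a minimum.

The product side holds two molecules. One, `COC(C[c:5]1[cH:8][cH:6]cn[c:7]1C=O)OC`, is a pyridine, a six-membered ring with one nitrogen; the other, `[N:4]#[N:9]`, is dinitrogen, made up of N4 and N9. Two bonds form: C7-C5 and C6-C8. Two bonds break: C7-N9 and N4-C6. The new ring takes C5 and C8 from the alkyne, and C7, C6, the unlabelled nitrogen and the unlabelled carbon from the triazine. The new bonds decide where the groups end up: C5 with its methylene side chain is bonded to C7 with its aldehyde group, which puts those two substituents on neighbouring ring carbons, and C7 stands next to the ring nitrogen. C6 and C8, each with its hydrogen, are bonded to each other.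

All energies are electronic energies in the gas phase; reaction energies are differences between the separate, relaxed molecules of the two sides; the two levels differ in how the energy is computed, not in the structures: the geometries are those of B3LYP-D3(BJ)/def2-SVP. At B3LYP-D3(BJ)/def2-SVP this step's reaction energy is -106.0 kcal/mol; at ωB97M-V/def2-TZVP it is -106.2 kcal/mol: a shift of -0.2 kcal/mol. For this class (296 counted steps), the shift has its median at -1.8 kcal/mol; -2.9 kcal/mol to -1.0 kcal/mol holds eight of ten; this step, one of those counted, lies over that span. For a further step in this class, the class's rule gives that step's reaction energy at ωB97M-V/def2-TZVP as the one at B3LYP-D3(BJ)/def2-SVP less 1.8 kcal/mol, with a margin of 1.1 kcal/mol (how far that span reaches from its median); that margin is on the change of level alone; 1.1 kcal/mol of margin on a median of 1.8 kcal/mol is more than half: what carries to a further step is the direction of the shift more than its size. Worked on this step, -106.0 kcal/mol less 1.8 kcal/mol makes -107.8 kcal/mol; the value computed at ωB97M-V/def2-TZVP is -106.2 kcal/mol; the difference, 1.6 kcal/mol, is outside the margin; the rule aside, only 0.2 kcal/mol separates the value at B3LYP-D3(BJ)/def2-SVP from the value at ωB97M-V/def2-TZVP: the estimate lies further off than that.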